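Take the step `N[C@@H:4]([OH:7])[CH2:9][CH:2]=O>>N[CH:4]=[CH2:9].O=[CH:2][OH:7]` and ask which bonds have to be made and broken: C2-O7 has to form, while C9-C2 and C4-O7 have to break. The bonds that change in this step: a carbon-oxygen bond forms, a carbon-carbon bond breaks, a carbon-oxygen bond breaks and a carbon-carbon single bond becomes a double bond; the members of its class, steps that start from one molecule, drawn from two public data sets and recomputed here, share this pattern. For the class it counts which bonds change and which of them share an atom, nothing else in the molecule; no member has more than 10 non-hydrogen atoms. What are you looking at on the left? The reactant `N[C@@H:4]([OH:7])[CH2:9][CH:2]=O` is one open-chain molecule with three carbons in a row, and it carries no formal charge. C4 is the stereocentre as drawn, holding the amino group, the hydroxyl oxygen O7, a hydrogen and C9. C9 is a methylene group between C4 and C2. C2 is the aldehyde carbon, with its carbonyl oxygen and its own hydrogen. How far apart are the two carbons that share O7 in this step? C2 lies two bonds from C4, with C9 between them. At the saddle point, the reacting atoms C2, O7, C4 and C9 form a ring of four atoms. What comes out? You get two molecules. In `[CH2:9]=[CH:4]N`, C4-C9 rises to a double bond, and C4 bears the amino group and a hydrogen. In `O=[CH:2][OH:7]`, C2 now bears O7 as a hydroxyl group beside its carbonyl oxygen and its hydrogen. Barriers from the minimum at the reactant end of the path, in electronic energy, in the gas phase, on geometries optimised at B3LYP-D3(BJ)/def2-SVP. -0.2 kcal/mol: by so much this step's barrier moves from B3LYP/def2-SVP, 43.5 kcal/mol, to B3LYP-D3(BJ)/def2-SVP, 43.3 kcal/mol. The class's own record, 343 steps computed alike: a median move of -0.1 kcal/mol, eight of ten from -0.8 kcal/mol to +0.4 kcal/mol: this step lies inside that span. A small median move, -0.1 kcal/mol: the allowance is what to mind; for a next step of this class computed alike, add the class's median to its barrier at B3LYP/def2-SVP and allow 0.7 kcal/mol either way for the barrier at B3LYP-D3(BJ)/def2-SVP: it held in eight of ten or more of these steps. If nothing is added, this step's barrier at B3LYP/def2-SVP is 0.2 kcal/mol off the one at B3LYP-D3(BJ)/def2-SVP; once the median is added the distance is 0.1 kcal/mol (the sum: 43.4 kcal/mol): within the allowance. This step belongs to the 343 steps counted.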